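Which bonds are lost in the step `N#C[C:5]1=[C:7](c2cc(F)cc(F)c2)[C@@H:6]2O[C@H:8]1[CH:3]=[CH:1]2>>N#C[C:5]#[C:7]c1cc(F)cc(F)c1.o1[cH:6][cH:1][cH:3][cH:8]1`, which molecules result from it, and what does the calculation give for it?

A cyano group sits on C5 and a phenyl ring with fluorine at both meta positions sits on C7, and these two carbons share a double bond. C6 is the neighbour of C7 and C8 is the neighbour of C5; each of them carries one hydrogen, and a bridging oxygen joins them. The step drawn here, read from left to right, is a retro-Diels-Alder loss of an alkyne from a 7-oxanorbornadiene to a furan.

The reactant `N#C[C:5]1=[C:7](c2cc(F)cc(F)c2)[C@H:6]2[CH:1]=[CH:3][C@@H:8]1O2` is a bicycle: a six-membered carbon ring spanned by one oxygen atom, which divides it into two five-membered rings. C1 and C3, each with one hydrogen, form the other two-carbon bridge, with C6 bonded to C1, C1 doubly bonded to C3, and C3 bonded to C8. Two bonds break: C6-C7 and C8-C5. The product side holds no bond between atoms that were unbonded in the reactant. With both breaks made, C5 and C7 are bonded to each other and to their substituents alone, and C5-C7 rises to a triple bond in the open-chain alkyne `N#CC#Cc1cc(F)cc(F)c1`. The other product is the furan `[cH:3]1[cH:1][cH:6]o[cH:8]1`, a five-membered ring of four carbons and one oxygen. In it, C6-C1 rises to a double bond, C3-C8 rises to a double bond, and C1-C3 drops to a single bond.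

The two levels differ in how the energy is computed, not in the structures: the geometries are those of B3LYP-D3(BJ)/def2-SVP; a reaction energy is the difference between the separate, relaxed molecules of the two sides; electronic energies in the gas phase are used throughout. For this step the calculation gives a reaction energy of 14.3 kcal/mol at B3LYP-D3(BJ)/def2-SVP and of 10.5 kcal/mol at B3LYP-D3(BJ)/def2-TZVP, a shift of -3.8 kcal/mol. Within the class, over 242 counted steps, shifts run from -6.1 kcal/mol to -3.8 kcal/mol in eight cases of ten, with a median of -4.5 kcal/mol; among those counted, this step lies at the upper end of that span. On a further step of the class, its reaction energy at B3LYP-D3(BJ)/def2-SVP less 4.5 kcal/mol stands for the one at B3LYP-D3(BJ)/def2-TZVP; 1.6 kcal/mol is the margin, that span's farthest reach from its median; that margin is on the change of level alone. For this step the rule yields 14.3 kcal/mol less 4.5 kcal/mol, that is 9.8 kcal/mol; the calculation at B3LYP-D3(BJ)/def2-TZVP has 10.5 kcal/mol, 0.7 kcal/mol away, inside the margin. B3LYP-D3(BJ)/def2-TZVP puts this step's reaction energy too low: on the same geometries ωB97M-V/def2-TZVP gives +18.5 kcal/mol.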